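Follow the step `C[CH:4]([CH3:5])[S@+:7](C)[CH-:8]c1ccc(F)cc1>>C[CH:4]=[CH2:5].C[S:7][CH2:8]c1ccc(F)cc1` from its reactant end to its product end, and say what happens to each bond.

In the reactant, S7 carries the positive formal charge and three carbon groups: a methyl group, C4 and C8. C8 carries the negative formal charge, one hydrogen and a fluorophenyl ring. C4 is the central carbon of an isopropyl group: besides S7 it bears a methyl group and C5, and H5 is one of the three hydrogens on C5. The drawn products are the alkene `[CH2:5]=[CH:4]C` and the sulfide `C[S:7][CH2:8]c1ccc(F)cc1`, and neither carries a formal charge. Reading across the arrow, H5-C8 forms, H5-C5 breaks and C4-S7 breaks, while C5-C4 rises to a double bond. H5 ends on C8, and S7 keeps its methyl group and its bond to C8. C5 ends as the methylene end of the alkene, and C4 keeps its methyl group. The fluorophenyl ring stands on C8 on both sides of the arrow.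

As drawn, from left to right, this step is an alpha',beta elimination of a free sulfonium ylide over five centres, the ylide carbon taking the beta hydrogen, giving an alkene and a sulfide.

The drawing alone leaves the energies and the order of these changes open. Energies are given in electronic energy at B3LYP-D3(BJ)/def2-SVP in the gas phase and a barrier is counted from the minimum at the reactant end of the path, unless something else is named. The bond orders are of Wiberg's kind, in the IAO basis. The path has a single stage.

Take the three bonds H5-C8, H5-C5 and C4-S7: 49% into the stretch of the path in which the bonds change, the electronic energy at B3LYP-D3(BJ)/def2-SVP in the gas phase stands at 10.6 kcal/mol above the minimum at the reactant end of the path; H5-C8 is 1.84 Å long (bond order 0.16), H5-C5 is 1.16 Å long (0.78), C4-S7 is 2.40 Å long (0.41).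

Where does the transition state lie? The transition state is reached at 57% of the stretch of the path in which the bonds change.

How high is the barrier there? The calculation gives a barrier of 11.4 kcal/mol in electronic energy above the minimum at the reactant end of the path at B3LYP-D3(BJ)/def2-SVP in the gas phase. Beside it stands a barrier of 21.5 kcal/mol in electronic energy above the minimum at the reactant end of the path at ωB97M-V/def2-TZVP//B3LYP-D3(BJ)/def2-SVP in the gas phase.

How far have the three bonds come at that point, by bond order? The three forming and breaking bonds have made 38% of their change in bond order at the transition state, on average: by that measure (under 40% early, over 60% late) it is early; where it lies on the way, in per cent of the stretch, is another measure.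

How does C4-S7 stand against H5-C8 and H5-C5 at the transition state? C4-S7 is further along than H5-C8 at the transition state, and at the transition state, C4-S7 is further along than H5-C5.

Do H5-C5 and H5-C8 change together or one after the other? Along the path H5-C5 and H5-C8 change together. In figures, H5-C5 has made half of its change by 63% of the stretch of the path in which the bonds change, and H5-C8 has made half of its change by 64% of that stretch.

Now look at the former H5 on C8, and at C4-S7 once more. 99% into the stretch of the path in which the bonds change, the electronic energy at B3LYP-D3(BJ)/def2-SVP in the gas phase stands at 17.6 kcal/mol below the minimum at the reactant end of the path; H5-C8 is 1.11 Å long (bond order 0.89), H5-C5 is 2.09 Å long (0.04), C4-S7 is 2.81 Å long (0.05). At 99% of that stretch the path is not yet at its end: the energy there lies 9.9 kcal/mol above the minimum at the product end of the path. The step has a reaction energy that comes to -27.5 kcal/mol in electronic energy between the minima at the two ends of the path at B3LYP-D3(BJ)/def2-SVP in the gas phase.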